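On the left of `N#Cc1cccc([C:10]2=[C:3](Cl)[C:2](=[O:5])[C:8](=[O:7])[O:9]2)c1>>N#Cc1cccc([C:10]([C:3](Cl)=[C:2]=[O:5])=[O:9])c1.[C-:8]#[O+:7]`, C10 carries a phenyl ring with a cyano group meta to the point of attachment, and C3, joined to C10 by a carbon-carbon double bond, carries a chlorine atom. The step drawn here, read from left to right, is a loss of carbon monoxide from a furan-2,3-dione to an alpha-oxoketene. The reactant holds a five-membered ring made up of C10, C3, C2, C8 and O9. Within that ring, C2 and C8 are adjacent carbonyl carbons: C2 is double-bonded to O5 and C8 is double-bonded to O7. O9 is the ring oxygen, with single bonds to C8 and C10. The two bonds that break as drawn are O9-C8 and C8-C2, and both of them end at C8. Their breaking opens the ring and releases C8 and O7 as carbon monoxide, one of the two products. C8-O7, a double bond in the reactant, is drawn there as a triple bond, with a formal negative charge on C8 and a formal positive charge on O7. The other product is the open chain `N#Cc1cccc([C:10](=[O:9])[C:3](Cl)=[C:2]=[O:5])c1`. O9-C10 rises to a double bond, and C10 is now a ketone carbon attached to the phenyl ring and to C3. C3-C10 drops to a single bond. C2-C3 rises to a double bond. C2 now has two double bonds, one to C3 and one to O5, and the ketene unit runs from C3 through C2 to O5. The level is B3LYP-D3(BJ)/def2-SVP throughout, and the kind of energy is electronic; a solvent model enters by single points alone, on the geometries optimised in the gas phase; each barrier stands above the reactant at its lowest located minimum. The barrier of this step is 34.1 kcal/mol in the gas phase, 36.9 kcal/mol in a conductor-like polarizable continuum model of acetonitrile: a change of +2.8 kcal/mol. In the class as counted, 368 steps, the same change of medium shifts the barrier by +3.1 kcal/mol in the median, and by +1.8 kcal/mol to +3.7 kcal/mol in eight of ten; this step is one of the counted; it lies within that span. Turning to a further step of this class, to get the barrier in the conductor-like model of acetonitrile, add 3.1 kcal/mol to the one in the gas phase; the margin on that is 1.3 kcal/mol, the span's greatest distance from the median; that margin is on the change of medium alone. On the present step 34.1 kcal/mol plus 3.1 kcal/mol comes out at 37.2 kcal/mol, while the conductor-like model of acetonitrile gives 36.9 kcal/mol, and that leaves 0.3 kcal/mol, inside the margin; the barrier in the gas phase, left as it is, lies 2.8 kcal/mol from the value computed in the conductor-like model of acetonitrile.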